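The reaction as drawn is `COC(=O)[C:6]1=[CH:4][C@@H:11]2[O:5][C:1](=O)[C@H:9]1[C:10](C(C)=O)=[CH:3]2>>COC(=O)[c:6]1[cH:4][cH:11][cH:3][c:10](C(C)=O)[cH:9]1.O=[C:1]=[O:5]`. The step drawn here, read from left to right, is a retro-Diels-Alder loss of carbon dioxide from the bicyclic adduct of a 2-pyrone and an alkyne. In the adduct, C9 and C11 are the two bridgeheads, and each bears one hydrogen. C9 is bonded to the lactone carbonyl carbon C1 and has two alkene carbons as neighbours: C6, which carries the methyl ester group, and C10, which carries the acetyl group. C11 is bonded to the lactone oxygen O5 and has as neighbours the alkene carbons C4 and C3, each bearing one hydrogen. Three bridges of two atoms join C9 to C11: C6-C4, C10-C3 and C1-O5. Each pair of bridges closes a six-membered ring, and both bridgeheads are stereocentres as drawn. Two bonds break in this step: C9-C1 and C11-O5. The lactone bridge departs as carbon dioxide, a linear molecule in which C1-O5 rises to a double bond and C1 keeps its carbonyl oxygen. The new ring is the benzene ring of C9, C6, C4, C11, C3 and C10, where C9 and C11 each bear one hydrogen as their sole substituent and neither is a stereocentre. In this product, the methyl ester and acetyl groups stand meta to each other across C9. The geometries come from B3LYP-D3(BJ)/def2-SVP; the barriers, electronic energies in the gas phase, count from the reactant at its lowest located minimum. This step's barrier reads 15.3 kcal/mol at B3LYP-D3(BJ)/def2-SVP and 20.6 kcal/mol at ωB97M-V/def2-TZVP, a move by +5.3 kcal/mol. Its class, 357 steps computed alike, has a median of +4.8 kcal/mol for that change, with eight of ten from +4.3 kcal/mol to +5.3 kcal/mol: this step lies at the upper edge of that span. For a next step computed alike expect the barrier at ωB97M-V/def2-TZVP within 0.5 kcal/mol of its barrier at B3LYP-D3(BJ)/def2-SVP plus the class's median: eight of ten or more of the counted steps lay inside. Two distances for this step: 5.3 kcal/mol between its barriers at B3LYP-D3(BJ)/def2-SVP and at ωB97M-V/def2-TZVP as they stand, 0.5 kcal/mol once the median is added (20.1 kcal/mol): the latter is within the allowance. The 357 steps counted include this step.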